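Four bonds to hydrogen are at stake in `C1CC1[NH2+:7][BH3-:6].C1CC1[CH:9]=[O:3]>>C1CC1[NH:7][BH2:6].C1CC1[CH2:9][OH:3]`: H7-O3 and H6-C9 form, while H7-N7 and B6-H6 break. As drawn, from left to right, this step is a transfer of two hydrogens from an amine borane to a carbonyl group.

Let us read the board. On the left, H7 sits on N7, H6 sits on B6, and N7 and B6 are joined to each other. N7 carries a three-membered ring and a formal positive charge, and B6 carries a formal negative charge. The partner `[O:3]=[CH:9]C1CC1` has its own three-membered ring on C9, and C9-O3 drops to a single bond in `[OH:3][CH2:9]C1CC1`. H7 ends up on O3 and the former H6 on C9, so each atom of the carbonyl group receives one hydrogen.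

What do we have to settle? How high is the saddle point of this step? Which kind of energy are we quoting when we name that height, and from which zero do we count it?

We fix the convention now: the setting, unless another is named: electronic energy, ωB97M-V/def2-TZVP//B3LYP-D3(BJ)/def2-SVP, the gas phase, with a barrier measured from the separated molecules. Counted that way, the calculation gives a 6.8 kcal/mol barrier in electronic energy above the separated molecules at ωB97M-V/def2-TZVP//B3LYP-D3(BJ)/def2-SVP in the gas phase.

Now we walk through the kinds of energy at this same saddle point. With zero-point energy included, we write a 5.8 kcal/mol barrier in electronic energy with zero-point energy above the separated molecules at ωB97M-V/def2-TZVP//B3LYP-D3(BJ)/def2-SVP in the gas phase. Passing to enthalpy, the board carries a 5.0 kcal/mol barrier in enthalpy above the separated molecules at ωB97M-V/def2-TZVP//B3LYP-D3(BJ)/def2-SVP in the gas phase. Free energy comes next, and here we have an 18.0 kcal/mol barrier in free energy (harmonic, 1 atm) above the separated molecules at ωB97M-V/def2-TZVP//B3LYP-D3(BJ)/def2-SVP in the gas phase.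

Then we turn to the low modes. The treatment after Grimme places the entropy of each vibration between that of a harmonic oscillator and that of a free rotor, closer to the rotor the softer the vibration, while zero-point energy and enthalpy stay harmonic. That treatment gives an 18.8 kcal/mol barrier in free energy (low modes after Grimme, 1 atm) above the separated molecules at ωB97M-V/def2-TZVP//B3LYP-D3(BJ)/def2-SVP in the gas phase.

The standard state is the last entry in this walk. Moving to the new standard state, the harmonic treatment gives a 16.1 kcal/mol barrier in free energy (harmonic, 1 M) above the separated molecules at ωB97M-V/def2-TZVP//B3LYP-D3(BJ)/def2-SVP in the gas phase. The low modes after Grimme, in that same standard state, give a 16.9 kcal/mol barrier in free energy (low modes after Grimme, 1 M) above the separated molecules at ωB97M-V/def2-TZVP//B3LYP-D3(BJ)/def2-SVP in the gas phase.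

So far every count has started from the separated molecules. What happens if we start from the complex that the two partners form? Starting there, the calculation has an 18.1 kcal/mol barrier in electronic energy above the complex of the two partners at ωB97M-V/def2-TZVP//B3LYP-D3(BJ)/def2-SVP in the gas phase. For free energy from that complex, we note an 18.2 kcal/mol barrier in free energy (harmonic, 1 M) above the complex of the two partners at ωB97M-V/def2-TZVP//B3LYP-D3(BJ)/def2-SVP in the gas phase. How far apart do the two zeros lie? Counted from the complex of the two partners the barrier in electronic energy at B3LYP-D3(BJ)/def2-SVP in the gas phase is 14.0 kcal/mol higher than counted from the separated molecules. The depth of the complex is no sharp number here: in a double-zeta basis close partners borrow each other's basis functions, and that lowers both the complex and the transition state by a few kcal/mol against the separated molecules.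

Where does the step lead? The path closes with a reaction energy of -12.3 kcal/mol in electronic energy between the minima at the two ends of the path at ωB97M-V/def2-TZVP//B3LYP-D3(BJ)/def2-SVP in the gas phase. The board also takes a reaction energy of -10.7 kcal/mol in electronic energy between the minima at the two ends of the path at B3LYP-D3(BJ)/def2-SVP in the gas phase.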